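The ring of five atoms in which the bonds change stands at the saddle point of `C=CC[N+:4](=[CH2:6])[O-:9].CO/[CH:8]=[CH:1]/C>>C=CC[N:4]1[CH2:6][C@@H:1](C)[C@H:8](OC)[O:9]1`. Three of these atoms, C6, N4 and O9, come from `C=CC[N+:4](=[CH2:6])[O-:9]`, and the other two, C8 and C1, come from `C/[CH:1]=[CH:8]/OC`. In `C=CC[N+:4](=[CH2:6])[O-:9]` the methylene carbon C6 is doubly bonded to N4, which carries a formal positive charge and the allyl group, and O9 is singly bonded to N4 and carries a formal negative charge. The double bond of the allyl group bears no label and stands unchanged in the product as drawn. In `C/[CH:1]=[CH:8]/OC` the double bond joins C1, which bears the methyl group, to C8, which bears the methoxy group, and these two groups stand trans across it as drawn.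

The labels say which ends meet. C6 joins C1 and O9 joins C8, so the carbon with the methyl group comes to stand next to the ring methylene, and the carbon with the methoxy group comes to stand next to oxygen. No hydrogen moves: C6 keeps its two hydrogens, and C1 and C8 keep one each. The product `C=CC[N:4]1[CH2:6][C@@H:1](C)[C@H:8](OC)[O:9]1` is a five-membered ring, running N4, C6, C1, C8, O9 and back to N4. It carries no formal charges, N4 is a neutral ring nitrogen with the allyl group still on it, and C1 and C8 are stereocentres as drawn. The saddle point between these structures is endo, and what remains is the height of its barrier. Endo and exo go by the alkene's methyl group here, and not by its ether group.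

Each number in a solvent rests on single points at the gas-phase geometries, in electronic energy at B3LYP-D3(BJ)/def2-SVP, and is set against the gas phase; the barrier is counted from the complex of the two partners; up to 0.5 kcal/mol counts as about the same. For this step the calculation finds a barrier of 13.8 kcal/mol in the gas phase. In the conductor-like model acetonitrile raises the barrier by 1.1 kcal/mol and toluene raises it by 0.6 kcal/mol. In SMD acetonitrile raises the barrier by 1.3 kcal/mol and toluene raises it by 0.6 kcal/mol. Which of the two continuum models is used, the conductor-like one or SMD, moves the barrier by no more than 0.5 kcal/mol for either solvent. By charge is meant the IAO charge. The labelled atoms are the methylene carbon C6, the nitrogen N4 and the oxygen O9 of `C=CC[N+:4](=[CH2:6])[O-:9]` and the alkene carbons C1 and C8 of `C/[CH:1]=[CH:8]/OC`: C6-C1 forms, O9-C8 forms, C6-N4 drops to a single bond and C1-C8 drops to a single bond. The labelled atoms bear 0.18 e less charge, whatever its sign, at the transition state than at the reactant end of the path. Of every 100 steps computed alike whose labelled atoms bear over 0.10 e less charge, signs aside, at the transition state, acetonitrile in the conductor-like model lowers the barrier in 31, leaves it about the same in 37 and raises it in 32: this step is one of the 32 with the higher barrier; in SMD acetonitrile raises this step's barrier.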